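`c1ccc([C@@H:6]2[CH:8]=[CH:2][S:4]2)cc1`

What becomes of the bonds S4-C6, S4-C2, C8-C6 and C2-C8 in `c1ccc([C@@H:6]2[CH:8]=[CH:2][S:4]2)cc1>>c1ccc(/[CH:6]=[CH:8]/[CH:2]=[S:4])cc1`, and what barrier does this step carry? As drawn, from left to right, this step is a four-electron ring opening of a 2H-thiete. S4-C6 has to break, and no pair of atoms that stands apart in the reactant has to join. The reactant is a four-membered ring of S4, C2, C8 and C6, with sulfur as its one heteroatom. C2 and C8 share the ring's double bond and bear one hydrogen each. C6 is the saturated ring carbon, a stereocentre that bears a phenyl group and one hydrogen, and it is joined to S4 and C8. S4 carries nothing beyond its two ring bonds. With the ring open, S4-C2 rises to a double bond, C8-C6 rises to a double bond, and C2-C8 drops to a single bond. The product is an open-chain thioaldehyde: S4 is now a terminal sulfur on C2, C6 is no longer a stereocentre, and the new double bond C8-C6 is drawn trans, with the phenyl group on C6 opposite C2 on C8. B3LYP-D3(BJ)/def2-SVP for energies, geometries and harmonic frequencies alike, an ideal gas at 298.15 K and 1 atm; in this class one molecule passes through the saddle point, and barriers count from the reactant at its lowest located minimum. The Gibbs free energy of activation is the electronic barrier plus the changes in zero-point energy and thermal enthalpy, plus the entropy term, which is minus the temperature times the change in entropy. This step's barrier goes from 14.3 kcal/mol in electronic energy to 13.8 kcal/mol in free energy: by -0.5 kcal/mol. Four in five corrections among 106 counted steps of this class fall between -1.9 kcal/mol and -0.5 kcal/mol; the median is -1.2 kcal/mol; the step told here lies at the upper end of that range. A margin of 0.7 kcal/mol around the electronic barrier less 1.2 kcal/mol took in at least four in five of these steps: keep it for a further step. Checked on this step itself: 13.1 kcal/mol from the rule, 13.8 kcal/mol from the calculation, a distance of 0.7 kcal/mol, inside the margin. With the geometries unchanged, a better level, ωB97M-V/def2-TZVP, gives this step an electronic barrier of 21.9 kcal/mol.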